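`C[N-:5][N+:1]#[C:3]C(F)(F)F.FC(F)(F)Oc1ccc([C:6]#[N:8])cc1`

Five atoms make up the ring in which the bonds change: N5, N1, C3, N8 and C6. They come from two molecules, and the reaction as drawn is `C[N-:5][N+:1]#[C:3]C(F)(F)F.FC(F)(F)Oc1ccc([C:6]#[N:8])cc1>>C[n:5]1[n:1][c:3](C(F)(F)F)[n:8][c:6]1-c1ccc(OC(F)(F)F)cc1`. One molecule, `C[N-:5][N+:1]#[C:3]C(F)(F)F`, brings three atoms of this ring: N5 bears a methyl group and a negative formal charge, N1 bears a positive formal charge, and C3, joined to N1 by a triple bond, bears the trifluoromethyl group. The other molecule, `[N:8]#[C:6]c1ccc(OC(F)(F)F)cc1`, brings two atoms, the cyano carbon C6 and the cyano nitrogen N8, joined by a triple bond; C6 stands on a benzene ring whose para position holds a trifluoromethoxy group.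

As drawn, from left to right, this step is a 1,3-dipolar cycloaddition of a nitrile imine to a cyano group.

Two bonds form, C3-N8 and N5-C6. Each joins an end of the three-atom chain to an end of the cyano group: C3 to N8 and N5 to C6. The ring that closes in the drawn product, `C[n:5]1[n:1][c:3](C(F)(F)F)[n:8][c:6]1-c1ccc(OC(F)(F)F)cc1`, carries the methyl group on N5, the trifluoromethyl group on C3 and the substituted benzene ring on C6, while N1 and N8 bear no substituent.

Two conventions hold for what comes. The charges are IAO charges and the bond orders are of Wiberg's kind, in the IAO basis. Unless something else is named, barriers are counted from the complex of the two partners and given in electronic energy, in the gas phase, at B3LYP-D3(BJ)/def2-SVP.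

Where on the path does the transition state lie? The transition state lies at 22% of the stretch of the path in which the bonds change. How high does the barrier stand? It comes out as a barrier of 10.7 kcal/mol at B3LYP-D3(BJ)/def2-SVP in the gas phase, in electronic energy, above the complex of the two partners. Right beside it stands a barrier of 12.9 kcal/mol at ωB97M-V/def2-TZVP//B3LYP-D3(BJ)/def2-SVP in the gas phase, in electronic energy, above the complex of the two partners. How far have the two forming bonds come there, by bond order? The two forming bonds have made 17% of their change in bond order at the transition state, on average: by that measure (under 40% early, over 60% late) it is early; where it lies on the way, in per cent of the stretch, is another measure.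

The atoms to look at on this stretch are C3 and N8, then N5 and C6. Once 22% of the stretch of the path in which the bonds change lies behind, the electronic energy at B3LYP-D3(BJ)/def2-SVP in the gas phase has come to 10.7 kcal/mol above the complex of the two partners; C3-N8 measures 2.02 Å (bond order 0.31), N5-C6 measures 2.52 Å (0.13).

Do C3-N8 and N5-C6 change together or one after the other? Along the path C3-N8 changes before N5-C6. C3-N8 is half changed at 38% of the stretch of the path in which the bonds change, and N5-C6 is half changed at 69% of that stretch. The path runs in one stage.

Near the close of the stretch, C3-N8 and N5-C6 are the bonds to read again. Once 99% of the stretch of the path in which the bonds change lies behind, the electronic energy at B3LYP-D3(BJ)/def2-SVP in the gas phase has come to 56.0 kcal/mol below the complex of the two partners; C3-N8 measures 1.37 Å (bond order 1.28), N5-C6 measures 1.49 Å (1.16). The path goes on beyond the point at 99% of that stretch: the energy there is still 24.2 kcal/mol above the minimum at the product end of the path. The calculation gives a -80.2 kcal/mol reaction energy at B3LYP-D3(BJ)/def2-SVP in the gas phase, in electronic energy, between the minima at the two ends of the path.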